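Notes to self on the hydrogen shift in `C=C(/C=C\C)[Si](C)(C)C`. On seeing the structures, the forecaster thought of a hydrogen migrating from one end of a five-carbon conjugated chain to the other. The labelled reaction is `C[Si](C)(C)[C:9](=[CH2:7])/[CH:2]=[CH:3]\[CH3:6]>>C[Si](C)(C)/[C:9]([CH3:7])=[CH:2]/[CH:3]=[CH2:6]`.

What the drawing says. The chain runs C6, C3, C2, C9, C7. H6 sits on the methyl carbon C6 in the reactant and on C7 in the product. H6-C6 breaks and H6-C7 forms. C6-C3 rises to a double bond, and so does C2-C9. C3-C2 drops to a single bond, and C9-C7 drops to a single bond as well. The trimethylsilyl group is on C9, next to the accepting carbon C7. The methyl group is cis on the double bond between C2 and C3. Counting H6 with the five carbons gives a ring of six atoms at the transfer.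

Now the forecast. The forecaster pictured H6 bridging the two chain ends in that ring of six. It reasoned that a strong bond from carbon to hydrogen would have to be partly broken while the conjugation of the diene is disturbed, so it expected a real cost in energy. The forecaster judged that the silyl group would change this cost only a little, because it is not on a terminal atom of the chain. The forecaster assumed a step with almost no energy change overall, between two carbons of like character. From that it inferred that the two bonds to H6 should be almost equal in length at the saddle point, both stretched beyond a normal bond of this kind. The forecaster expected the breaking bond to be the slightly shorter one. For the position of the saddle point it guessed central.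

Then the calculation. On geometry, the transferring hydrogen starts with H6-C6 at 1.10 Å at the reactant end of the path. At the saddle point the calculation gives H6-C7 at 1.44 Å and H6-C6 at 1.42 Å at the transition state. The mode that carries H6 across shows a single imaginary frequency of 1607i cm-1.

A convention for what comes next: bond orders are Wiberg bond orders in the IAO basis and charges are IAO charges, at B3LYP-D3(BJ)/def2-SVP. For the two bonds to H6 the calculation gives an H6-C6 bond order of 0.47 at the transition state and an H6-C7 bond order of 0.46. The carbon skeleton shows a C6-C3 bond order of 1.38, a C3-C2 bond order of 1.46 and a C2-C9 bond order of 1.43. The remaining skeleton bond has a C9-C7 bond order of 1.37. As a measure of progress, on average the two forming and breaking bonds stand at 50% of their change in bond order. On the course of the path, along the path the bonds change in one stage.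

Energies need their own convention: what follows is electronic energy at ωB97M-V/def2-TZVP on geometries from B3LYP-D3(BJ)/def2-SVP in the gas phase wherever nothing else is named, with each barrier counted from the minimum at the reactant end of the path. For the climb the calculation gives a barrier of 37.0 kcal/mol in electronic energy above the minimum at the reactant end of the path at ωB97M-V/def2-TZVP//B3LYP-D3(BJ)/def2-SVP in the gas phase. Between the two ends it gives a reaction energy of 0.9 kcal/mol in electronic energy between the minima at the two ends of the path at ωB97M-V/def2-TZVP//B3LYP-D3(BJ)/def2-SVP in the gas phase.

Verdicts, item by item. On the height: the blind forecast of 35.0 kcal/mol for the barrier in electronic energy above the minimum at the reactant end of the path at ωB97M-V/def2-TZVP//B3LYP-D3(BJ)/def2-SVP in the gas phase came out 2.0 kcal/mol too low, which counts as a hit. On where the saddle point lies: the blind forecast that the transition state would be central holds: the saddle point is central. On the bond being made: the blind forecast of 1.47 Å for H6-C7 at the transition state came out 0.03 Å too long, which counts as a hit. On the bond being given up: the forecast of 1.43 Å for H6-C6 came out 0.01 Å too long, which counts as a hit.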